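`CCC[C:9]#[N+:7][CH-:5][C:2](C)=[O:1]`

Which bonds among C9, N7, C5, C2 and O1 have to be made and broken in `CCC[C:9]#[N+:7][CH-:5][C:2](C)=[O:1]>>CCC[c:9]1[n:7][cH:5][c:2](C)[o:1]1`?

The step drawn here, read from left to right, is a ring closure of a C-acyl nitrile ylide to an oxazole.

One bond is new on the product side: C9-O1. No bonded pair of atoms on the reactant side comes apart altogether.

What is the molecule on the left? It is an open chain. C9 and N7 share a triple bond, N7 bears a formal positive charge, C5 bears a formal negative charge, and C2 and O1 share the double bond of a carbonyl group.

What is the molecule on the right? It is a ring of five atoms with no formal charge on any of them.

How do the remaining bonds differ as drawn? Written with localised double bonds, the ring shows C9-N7 as a double bond, where the open chain has a triple one. C2-O1 drops to a single bond, and C5-C2 rises to a double bond.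

What sits at the reacting atoms? The propyl group stands on C9, the methyl group on C2, and one hydrogen on C5.

Throughout this class one molecule becomes another; each reaction energy is the difference between the reactant and the product, each at its lowest located minimum: what the product side has, less what the reactant side has; geometries, harmonic frequencies and energies are all computed at B3LYP-D3(BJ)/def2-SVP in the gas phase. In electronic energy the reaction energy is -38.5 kcal/mol, with zero-point energy -36.1 kcal/mol: this step's correction comes to +2.4 kcal/mol. Zero-point energy is what vibrations hold even at absolute zero, and the correction is its change from the reactant side to the product side; as many molecules leave as entered, and what changes is how stiff the vibrations are. Over all 17,607 computed steps in which one molecule becomes another, whatever their class, none larger than 26 non-hydrogen atoms, the middle one of the corrections is 0.0 kcal/mol; four in five stay between -0.9 kcal/mol and +1.9 kcal/mol; for any such step of a class not counted here the rule by the count of molecules lets the electronic reaction energy stand as the estimate; margin 1.9 kcal/mol. For the 54 steps counted in this class alone the correction has a median of +2.2 kcal/mol and spans +1.8 kcal/mol to +2.5 kcal/mol in four cases of five; the step told here stands inside that range. The reaction energy with zero-point energy of a further step of this class is estimated as its electronic reaction energy plus 2.2 kcal/mol, the margin being 0.4 kcal/mol, and at least four in five of the counted corrections lie that near the median; both margins are on the correction between the two kinds of energy, neither on the level's own error. Here the rule by the count of molecules leaves -38.5 kcal/mol as it stands, and the calculation gives -36.1 kcal/mol: a gap of 2.4 kcal/mol, outside that rule's margin of 1.9 kcal/mol. With the class known, -38.5 kcal/mol plus 2.2 kcal/mol comes to -36.3 kcal/mol, which leaves 0.2 kcal/mol to the computed -36.1 kcal/mol, inside the class's margin of 0.4 kcal/mol; here the class's rule comes nearer. B3LYP-D3(BJ)/def2-SVP puts this step's electronic reaction energy too high: on the same geometries ωB97M-V/def2-TZVP gives -47.2 kcal/mol.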